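In `CC/[CH:3]=[N+:7](\C)[CH2-:4].C[C:2]#[C:5]Br>>CC[C@@H:3]1[N:7](C)[CH2:4][C:5](Br)=[C:2]1C` the bonds to make are C3-C2 and C4-C5. No bond breaks outright as drawn. C3-N7 drops to a single bond, and C2-C5 goes from a triple bond to a double bond. C4-N7 is drawn single on both sides.

Now the partners, one at a time. The ylide `CC/[CH:3]=[N+:7](\C)[CH2-:4]` offers a chain of three atoms: C3, N7 and C4. C3 carries the ethyl group and one hydrogen and is double-bonded to N7. N7 carries a methyl group and the formal positive charge. C4 is a methylene end with the formal negative charge. The alkyne `C[C:2]#[C:5]Br` offers two atoms, C2 and C5. C2 carries a methyl group and C5 carries the bromine.

Each end of the chain needs a partner, and the drawn product says which: C3 is joined to C2, the methyl-bearing carbon, and C4 is joined to C5, the bromine-bearing carbon. Read the product `CC[C@H:3]1[C:2](C)=[C:5](Br)[CH2:4][N:7]1C` around its ring: N7, C3, C2, C5, C4 and back to N7, five ring atoms. The formal charges are gone. N7 is a neutral amine nitrogen with three single bonds, to C3, to C4 and to its methyl group. The double bond stands between C2 and C5, with the methyl group and the bromine still in place. C3 is now a stereocentre holding hydrogen, the ethyl group, N7 and C2. C4 is a ring methylene between N7 and C5.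

The whole change is one step, with one saddle point between the complex of the two partners and the product. At that saddle point the reacting atoms form a ring of five atoms. How high is it?

Each number in a solvent rests on single points at the gas-phase geometries, in electronic energy at B3LYP-D3(BJ)/def2-SVP, and is set against the gas phase; the barrier is counted from the complex of the two partners; up to 0.5 kcal/mol counts as about the same.

For this ring closure the calculation gives a barrier of 2.2 kcal/mol in the gas phase.

With the conductor-like model, acetonitrile raises the barrier by 0.2 kcal/mol; toluene raises it by 0.1 kcal/mol: both count as about the same as in the gas phase.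

With SMD, acetonitrile lowers the barrier by 0.1 kcal/mol; toluene lowers it by 0.3 kcal/mol: both count as about the same as in the gas phase.

The conductor-like model and SMD lie within 0.5 kcal/mol of each other in the barrier, for each solvent.

Charges are IAO charges.

As drawn, the labelled atoms are C3, the ethyl-bearing carbon, N7, the methyl-bearing nitrogen, C4, the methylene end, C2, the methyl-bearing alkyne carbon, and C5, the bromine-bearing alkyne carbon; C3-C2 and C4-C5 form, C3-N7 drops to a single bond, and C2-C5 goes from a triple bond to a double bond.

Signs aside, the labelled atoms bear about as much charge at the transition state as at the reactant end of the path.

Of every 100 steps computed alike whose labelled atoms bear about as much charge, signs aside, at the transition state, acetonitrile in the conductor-like model lowers the barrier in 48, leaves it about the same in 35 and raises it in 17: this step is one of the 35 with about the same barrier; in SMD acetonitrile leaves this step's barrier about the same.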